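When the two ends of a chain of five atoms meet, how much of the new bond between them exists at the saddle point? The step in question is `CCC[C:7]#[N+:8][N-:4][C:2](OC)=[CH2:3]>>CCC[C:7]1=[N:8][N:4]=[C:2](OC)[CH2:3]1`. The step drawn here, read from left to right, is a 1,5-electrocyclisation of an N-vinyl nitrile imine. On the left, C7 carries a propyl chain and a triple bond to N8. N8 bears the formal positive charge and N4 the formal negative charge. C2 carries a methoxy group and a double bond to C3, a methylene end. The product as drawn holds a five-membered ring and no formal charges.

One bond forms as drawn, C7-C3, and none breaks. The drawing also demands a shift of bonding along the chain: N4-C2 rises to a double bond, C2-C3 drops to a single bond, and C7-N8 drops to a double bond. Three questions stand open. How close are C7 and C3 at the saddle point? Has the bonding along the chain changed there as well? Does charge move between the two ends as they approach?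

The optimised transition state has a C7-C3 distance of 2.47 Å at the transition state, set against a C7-C3 distance of 1.51 Å at the product end of the path. For the next questions, by bond order is meant the Wiberg bond order in the IAO basis, by charge the IAO charge, at B3LYP-D3(BJ)/def2-SVP. In these terms, C7-C3 has covered 24% of the way to its product bond order at the transition state. The same structure carries C7-C3 with a bond order of 0.30. Along the chain it carries C7-N8 with a bond order of 2.08, N4-N8 with a bond order of 1.32 and N4-C2 with a bond order of 1.27, and next to the methylene end it carries C2-C3 with a bond order of 1.47. The saddle point is early. The path has a single stage.

What of the charge on the two atoms that bond to each other? The calculation places 0.01 e on C7 at the reactant end of the path and 0.07 e on C7 at the transition state. At the other end of the chain it places -0.45 e on C3 at the reactant end of the path and -0.43 e on C3 at the transition state.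

That leaves the energy of the step, first the climb to the saddle point and then the end of the path. The setting, unless another is named: enthalpy, ωB97M-V/def2-TZVP//B3LYP-D3(BJ)/def2-SVP, the gas phase, with a barrier measured from the minimum at the reactant end of the path. The climb comes out as a 10.3 kcal/mol barrier at ωB97M-V/def2-TZVP//B3LYP-D3(BJ)/def2-SVP in the gas phase, in enthalpy, above the minimum at the reactant end of the path. Where does the five-membered ring end up relative to the open chain? The computed answer is a reaction energy of -53.4 kcal/mol at ωB97M-V/def2-TZVP//B3LYP-D3(BJ)/def2-SVP in the gas phase, in enthalpy, between the minima at the two ends of the path.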